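`Clc1ccccc1[N:6]=[N+:2]=[N-:7].C[C:8]#[C:1]Br`

What happens to the ring closure of an azide with this alkyne when the group on N6 is 2-chlorophenyl in one case and tert-butyl in the other?

Let us begin with the drawings and take it one step at a time. The 2-chlorophenyl azide `[N-:7]=[N+:2]=[N:6]c1ccccc1Cl` and the tert-butyl azide `CC(C)(C)[N:6]=[N+:2]=[N-:7]` each meet the same alkyne, `C[C:8]#[C:1]Br`. In that alkyne, bromine sits on C1 and a methyl group sits on C8. The azide chain runs N6, N2, N7, and the varied group stands directly on N6, an atom that gains a bond. Two bonds form: N6-C1 and N7-C8. The varied group therefore sits right beside the carbon that carries bromine. The tert-butyl group puts on N6 a carbon bearing three methyl groups. The 2-chlorophenyl group puts a ring carbon there, with chlorine on the neighbouring ring carbon. The drawn product ring holds five atoms: N6, N2, N7, C8 and C1.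

From these structures alone, one would expect the aryl azide to have the electronic advantage. The forecaster reasoned that conjugation with the phenyl ring would narrow the orbital gap and let the azide bend more easily. It thought the tert-butyl group would offer no such help and would press against the bromine on C1, while the aryl ring could rotate away. Both factors should push toward a higher barrier for the tert-butyl azide. The forecaster also expected the ortho chlorine to give up part of the aryl advantage.

Now for the energies. Unless something else is named, an energy here is an electronic energy at ωB97M-V/def2-TZVP on geometries from B3LYP-D3(BJ)/def2-SVP in the gas phase, and a barrier is counted from the separated molecules. The blind forecast that the 2-chlorophenyl member would have the lower barrier holds: the barrier in electronic energy above the separated molecules at ωB97M-V/def2-TZVP//B3LYP-D3(BJ)/def2-SVP in the gas phase for the tert-butyl member, 22.1 kcal/mol, is higher than that for the 2-chlorophenyl member, 19.0 kcal/mol. On the size of the difference, the blind forecast of 2.5 kcal/mol for the gap by which the 2-chlorophenyl member would lie below the other, both barriers taken in electronic energy above the separated molecules at ωB97M-V/def2-TZVP//B3LYP-D3(BJ)/def2-SVP in the gas phase, came out 0.6 kcal/mol too small, which counts as a hit. Read from one member to the other, the barrier in electronic energy above the separated molecules at ωB97M-V/def2-TZVP//B3LYP-D3(BJ)/def2-SVP in the gas phase of the 2-chlorophenyl member lies 3.1 kcal/mol below that of the tert-butyl member.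

What do the two transition states look like? For the progress of a bond, bond orders are Wiberg bond orders in the IAO basis, at B3LYP-D3(BJ)/def2-SVP. The transition state is early in both members. The two forming bonds are the ones to inspect, with N6-C1 at the changed nitrogen and N7-C8 at the other end of the azide. N6-C1 at the transition state of the tert-butyl member, 2.25 Å, is longer than N7-C8, 2.15 Å, and at the transition state of the tert-butyl member, N7-C8 and N6-C1 are about equally far along. Turning to the aryl azide, N7-C8 at the transition state of the 2-chlorophenyl member, 2.17 Å, is shorter than N6-C1, 2.24 Å, and N7-C8 and N6-C1 are about equally far along at the transition state of the 2-chlorophenyl member. Now set the members side by side: the two members are about the same in the N6-C1 distance, the N7-C8 distance, the mean share of their change in bond order that the two forming bonds have made and the synchronicity, all at the transition state.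

Where does the step end? Both members arrive at the closed ring. The step closes with a reaction energy for the 2-chlorophenyl member of -74.9 kcal/mol in electronic energy between the separate, relaxed molecules of the two sides at ωB97M-V/def2-TZVP//B3LYP-D3(BJ)/def2-SVP in the gas phase. Beside it stands a reaction energy for the tert-butyl member of -73.9 kcal/mol in electronic energy between the separate, relaxed molecules of the two sides at ωB97M-V/def2-TZVP//B3LYP-D3(BJ)/def2-SVP in the gas phase.

Finally, look once more at the barriers, this time with the method used for the geometries: the barrier in electronic energy above the separated molecules at B3LYP-D3(BJ)/def2-SVP in the gas phase for the tert-butyl member, 16.3 kcal/mol, is higher than that for the 2-chlorophenyl member, 14.0 kcal/mol.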